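On seeing `C(NC1Cc2nc(N)n[c:9]([O-:1])c2N=1)c1ccco1.C[CH2:6][Br:2]>>[c:9]1(nc(nc2CC(=Nc12)NCc1occc1)N)[O:1][CH2:6]C.[Br-:2]`, the forecaster reasoned that O1 would attack C6 from the back and drive bromide out along a line. The step is a displacement of halide from an alkyl halide by an aryloxide.

The substrate has a six-membered ring fused to a five-membered ring. O1 sits on C9 and bears the negative charge. The bromoethane has Br2 on the methylene carbon C6, next to a methyl group. Between the two sides, O1-C6 forms and C6-Br2 breaks.

The forecaster expected the negative charge to be spread over O1, C9 and the ring nitrogens. The forecaster thought that the amino group and the fused ring would lend the oxygen some extra donor strength. Part of that spread charge would have to be given up at the new carbon-oxygen bond, and that should raise the barrier above that of a simple alkoxide. The methyl group on C6 should add a slight further cost compared with a methyl halide. The forecaster assumed that the transition state would give up some of the weak attractions between the partners. The forecaster judged these costs and guessed a figure for the barrier.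

Bromide should be a good leaving group, and the spread-out oxygen should be only a moderate attacker. The forecaster concluded that the transition state would be fairly central. C6-Br2 should be clearly stretched there, and O1-C6 should be well above its length in the product.

The neural network potential OrbMol v2 supplied the coordinates and energies. Barriers start from the complex of the two partners, as gas-phase free energy (low modes after Grimme, at 298 K and 1 atm), unless said otherwise.

The step costs a barrier of 14.3 kcal/mol. The blind forecast of 17.0 kcal/mol for the barrier lies 2.7 kcal/mol over the calculated value. The barrier comes from one starting conformer.

Bond orders (Wiberg) and charges are from GFN2-xTB. O1, C6 and Br2 make an angle O1-C6-Br2 of 164° at the saddle point. On the two partners, the substrate has given up charge at the saddle point, and the bromoethane has taken up charge at the transition state. For the oxygen's bond to the ring, the computed structure shows C9-O1 with a bond order of 1.41 at the saddle point.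

Now the bond that breaks. Here the computation returns C6-Br2 measuring 1.98 Å at the reactant end of the path and a C6-Br2 distance of 2.46 Å at the saddle point. The guess of 2.38 Å for C6-Br2 is 0.08 Å shorter than the calculated value. The same bond shows C6-Br2 with a bond order of 0.52.

Now the bond that forms. The product has an O1-C6 length of 1.46 Å at the product end of the path. The saddle point shows O1-C6 with a bond order of 0.30 at the saddle and an O1-C6 distance of 2.08 Å at the saddle. The guess of 2.00 Å for O1-C6 is 0.08 Å shorter than the calculated value. The potential stands in for ωB97M-V in def2-TZVPD.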